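`C[S@+:4]([CH-:8]c1ccco1)[C:5](C)(C)[CH3:1]>>C[S:4][CH2:8]c1ccco1.C[C:5](C)=[CH2:1]`

`COC[CH-:8][S@+:4](C)[C:5](C)(C)[CH3:1]>>COC[CH2:8][S:4]C.C[C:5](C)=[CH2:1]`

As drawn, from left to right, either reaction is an alpha',beta elimination of a free sulfonium ylide over five centres, the ylide carbon taking the beta hydrogen, giving an alkene and a sulfide.

Both reactions start from the same sulfur centre and the same alkyl frame. In each ylide the positively charged S4 carries a methyl group, a tert-butyl group attached through its quaternary carbon C5, and the negatively charged carbon C8, which bears one hydrogen and one further substituent. C1 is one of the three methyl carbons of the tert-butyl group, and H1 is one of its hydrogens. In the 2-furyl member and the methoxymethyl member alike, H1-C8 forms, H1-C1 and C5-S4 break, and C1-C5 rises to a double bond. The one group that is changed is the substituent on C8, an atom that gains a bond. The 2-furyl member has a furan ring joined to C8 through the ring carbon next to the oxygen; the methoxymethyl member has a methylene carbon on C8, then an ether oxygen and a methyl group. Each reaction gives isobutene, built from C1, C5 and the two remaining methyl groups, and a neutral sulfide in which S4 links its methyl group to C8, now a methylene carbon bearing the varied group.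

The geometries come from B3LYP-D3(BJ)/def2-SVP for both levels; electronic energy and the gas phase apply to every barrier here; a barrier means, for both members, the height above the reactant at its lowest located minimum; a gap is called only where it is larger than 1.0 kcal/mol. For the 2-furyl member the barrier at B3LYP/def2-SVP is 13.5 kcal/mol, for the methoxymethyl member it is 12.4 kcal/mol, a gap of 1.1 kcal/mol with the methoxymethyl member as the lower. At B3LYP-D3(BJ)/def2-SVP the calculation gives 14.1 kcal/mol for the 2-furyl member and 13.8 kcal/mol for the methoxymethyl member; with 0.3 kcal/mol between the two, the barriers are too close to call. From B3LYP/def2-SVP to B3LYP-D3(BJ)/def2-SVP the 2-furyl member's barrier moves by +0.6 kcal/mol and the methoxymethyl member's by +1.4 kcal/mol; the gap between the two, counted as the methoxymethyl member's barrier less the 2-furyl member's, changes from -1.1 kcal/mol to -0.3 kcal/mol, by 0.8 kcal/mol. Over 40 counted pairs, made of 33 reactions of this class, the sizes of the moves have these medians: 0.6 kcal/mol for a barrier, 0.4 kcal/mol for a gap; for eight of ten gaps the move is 0.8 kcal/mol or less; among the 29 pairs with a called gap at B3LYP/def2-SVP the order is the same at B3LYP-D3(BJ)/def2-SVP for 21, the other way round for none and too close to call for 8; the count takes in this pair too. Where a further pair of the class comes in, take the gap at B3LYP/def2-SVP as the estimate of the gap at B3LYP-D3(BJ)/def2-SVP, usually to within 0.8 kcal/mol; a single barrier moves further, though by less than twice as much: 0.6 kcal/mol in the median against 0.4 kcal/mol; these numbers are on the change of level alone, not on how true either level is. The gap of this pair moves by 0.8 kcal/mol, which lies within the 0.8 kcal/mol that covers eight cases of ten; the methoxymethyl member has the lower barrier at B3LYP/def2-SVP; at B3LYP-D3(BJ)/def2-SVP the two are too close to call.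

How often such an estimate holds was counted on some computed cases of the class; for further cases it may hold less often.

The barriers are better taken from ωB97M-V/def2-TZVP, which on the same geometries gives 23.7 kcal/mol for the 2-furyl member and 23.2 kcal/mol for the methoxymethyl member.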